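How far apart do the two calculated barriers of this step lie, and what should I allow for on a next step of its kind?

Good question, and we begin with the groups at the reacting atoms, which can be read off the reaction as drawn: `[H]/N=[C:1](/C)[N:6](N)N.C[CH2:4]C>>[H]/N=[C:1](/C)[CH:4](C)C.N[NH:6]N`. A class here gathers steps in which the same bonds change; in this step a carbon-carbon bond forms, a hydrogen-nitrogen bond forms, a carbon-hydrogen bond breaks and a carbon-nitrogen bond breaks; its fellow members are steps that start from two molecules, from a public data set, recomputed here. The class takes in which changing bonds share an atom and leaves out all else in a structure; in size the members go up to 10 non-hydrogen atoms.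

One molecule is built around C1, which bears a methyl group, a double bond to a nitrogen carrying one hydrogen, and a single bond to N6. N6 bears two amino groups, each with two hydrogens, so it is the middle atom of a chain of three nitrogens. The partner is propane. Its central carbon C4 bears two methyl groups, one further hydrogen, and H4. Neither C1 nor N6 bears a hydrogen as drawn. Four bonds change between these atoms: C4-H4 breaks, N6-C1 breaks, C4-C1 forms and H4-N6 forms. At the saddle point C1, N6, H4 and C4 form a ring of four atoms. The products hold a new bond from C1 to C4, so C1 now bears an isopropyl group, and a new bond from N6 to H4, so the chain of three nitrogens stands free, its middle atom bearing a hydrogen.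

Electronic energies in the gas phase, barriers from the separated molecules; both levels on geometries from B3LYP-D3(BJ)/def2-SVP. This step's barrier is 89.2 kcal/mol at B3LYP/def2-SVP and 80.0 kcal/mol at B3LYP-D3(BJ)/def2-SVP: it moves by -9.2 kcal/mol. Among the 130 steps of its class computed alike the median move is -6.1 kcal/mol; between -7.7 kcal/mol and -4.8 kcal/mol lie eight of ten: this step lies under the lower end of that span. What carries over to a next step computed alike is the barrier at B3LYP/def2-SVP plus the class's median, with an allowance of 1.6 kcal/mol, as an estimate of the barrier at B3LYP-D3(BJ)/def2-SVP: the sum lay that near in eight of ten or more of the steps counted. Left as it stands, this step's 89.2 kcal/mol at B3LYP/def2-SVP lies 9.2 kcal/mol from its barrier at B3LYP-D3(BJ)/def2-SVP; with the median added the sum reads 83.1 kcal/mol and misses by 3.1 kcal/mol: outside the allowance. This step belongs to the 130 steps counted.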